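How high is the barrier for the ring closure of `[CH2:1]=[CH:2]/[CH:4]=[CH:6]/COC[C:7](=[CH2:8])Cl` to `Cl[C@]12CCC=C[C@@H]1COC2`, and how does that number depend on the kind of energy and the level quoted?

The answer starts at the reacting atoms. C7 carries the chlorine atom and a methylene of the ether tether, and its double bond runs to the methylene end C8. C6 is the diene carbon that bears the other end of the tether, and the diene runs on through C4 and C2 to the terminal methylene C1. Between C6 and C7 the tether holds a methylene, the ether oxygen and a second methylene. In this Diels-Alder step, C1-C8 and C6-C7 form, C2-C4 rises to a double bond, and C1-C2, C4-C6 and C8-C7 drop to single bonds. The product has a six-membered carbocycle fused to a five-membered ring that holds the oxygen. The saddle point in question is the trans one.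

The forecaster judged the dienophile to be essentially unactivated. It reasoned that the tether would give the main help by holding the partners near each other. A trans fusion on so short a tether was expected to demand extra twist and to raise the barrier above that of a cis approach. The forecaster expected the step to release energy because two pi bonds would become two sigma bonds. Some of that gain should be lost to the trans-fused ring system and to the conjugation of the diene.

Energies are given in electronic energy at ωB97M-V/def2-TZVP//B3LYP-D3(BJ)/def2-SVP in the gas phase, unless something else is named, and a barrier is counted from the reactant at its lowest located minimum. The calculation arrives at a barrier of 27.2 kcal/mol in electronic energy above the reactant at its lowest located minimum at ωB97M-V/def2-TZVP//B3LYP-D3(BJ)/def2-SVP in the gas phase. The blind forecast of 27.0 kcal/mol for the barrier in electronic energy above the reactant at its lowest located minimum at ωB97M-V/def2-TZVP//B3LYP-D3(BJ)/def2-SVP in the gas phase lies 0.2 kcal/mol under the calculated value and counts as a hit. Across the whole step, the two sides are separated by a reaction energy in electronic energy between the separate, relaxed molecules of the two sides at ωB97M-V/def2-TZVP//B3LYP-D3(BJ)/def2-SVP in the gas phase that comes to -36.0 kcal/mol. The blind forecast of -33.0 kcal/mol for the reaction energy in electronic energy between the separate, relaxed molecules of the two sides at ωB97M-V/def2-TZVP//B3LYP-D3(BJ)/def2-SVP in the gas phase lies 3.0 kcal/mol over the calculated value.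

Now the kinds of energy, beginning from that bare electronic barrier. With the vibrational ground state counted, the step shows a barrier of 27.7 kcal/mol in electronic energy with zero-point energy above the reactant at its lowest located minimum at ωB97M-V/def2-TZVP//B3LYP-D3(BJ)/def2-SVP in the gas phase. The thermal step to enthalpy brings a barrier of 26.5 kcal/mol in enthalpy above the reactant at its lowest located minimum at ωB97M-V/def2-TZVP//B3LYP-D3(BJ)/def2-SVP in the gas phase.

The free energy of activation is the gap in free energy between the saddle point and the reactant minimum, the quantity that enters the rate constant. The harmonic treatment yields a barrier of 30.6 kcal/mol in free energy (harmonic, 1 atm) above the reactant at its lowest located minimum at ωB97M-V/def2-TZVP//B3LYP-D3(BJ)/def2-SVP in the gas phase. Treating the low modes by Grimme's scheme yields a barrier of 29.6 kcal/mol in free energy (low modes after Grimme, 1 atm) above the reactant at its lowest located minimum at ωB97M-V/def2-TZVP//B3LYP-D3(BJ)/def2-SVP in the gas phase. The other standard state brings a barrier of 30.6 kcal/mol in free energy (harmonic, 1 M) above the reactant at its lowest located minimum at ωB97M-V/def2-TZVP//B3LYP-D3(BJ)/def2-SVP in the gas phase and, with the Grimme treatment, a barrier of 29.6 kcal/mol in free energy (low modes after Grimme, 1 M) above the reactant at its lowest located minimum at ωB97M-V/def2-TZVP//B3LYP-D3(BJ)/def2-SVP in the gas phase.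

Last comes the level of theory, with the structures kept as they are. Here, on the geometries optimised at B3LYP-D3(BJ)/def2-SVP, the saddle point's and those of the minima on both sides, the barrier in electronic energy above the reactant at its lowest located minimum in the gas phase comes to 22.5 kcal/mol at B3LYP-D3(BJ)/def2-SVP, 20.1 kcal/mol at PBE0-D3(BJ)/def2-SVP, 28.3 kcal/mol at ωB97X-D/6-311+G(d,p), 29.4 kcal/mol at ωB97X-D/def2-TZVP and 27.2 kcal/mol at ωB97M-V/def2-TZVP. Taken one at a time against the geometry's own level, set against B3LYP-D3(BJ)/def2-SVP, PBE0-D3(BJ)/def2-SVP//B3LYP-D3(BJ)/def2-SVP lowers the barrier, counted from the reactant at its lowest located minimum, by 2.4 kcal/mol, both in electronic energy in the gas phase. Likewise, set against B3LYP-D3(BJ)/def2-SVP, ωB97X-D/6-311+G(d,p)//B3LYP-D3(BJ)/def2-SVP raises the barrier, counted from the reactant at its lowest located minimum, by 5.8 kcal/mol, both in electronic energy in the gas phase. In the same comparison, set against B3LYP-D3(BJ)/def2-SVP, ωB97X-D/def2-TZVP//B3LYP-D3(BJ)/def2-SVP raises the barrier, counted from the reactant at its lowest located minimum, by 6.9 kcal/mol, both in electronic energy in the gas phase.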